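Let us start with what is drawn. One partner is `[CH2-:6][N+:8]#[C:7]c1ccccc1`: a phenyl ring sits on C7, C7 is joined to N8, and N8 carries the methylene end C6 with its formal negative charge. The other partner is `[CH:2]#[C:5]C(F)(F)F`: C5 bears the trifluoromethyl group and C2 bears a hydrogen. In the product `FC(F)(F)[C:5]1=[CH:2][CH2:6][N:8]=[C:7]1c1ccccc1` the bonds C7-C5 and C6-C2 are new, so a five-membered ring closes, with the phenyl and the trifluoromethyl group on neighbouring ring carbons.

What would one say about the energies from the drawing alone? The forecaster reasoned that the dipole is strongly nucleophilic and that the trifluoromethyl group pulls down the empty orbital of the alkyne. It expected the gap between the frontier orbitals to be small and the cost of distorting both partners to be small as well. The phenyl group was thought to delocalise the dipole and should push the barrier up somewhat, but the forecaster judged that the trifluoromethyl group would outweigh this. For the reaction energy, the forecaster argued that two pi bonds are traded for two sigma bonds and that the charge separation of the dipole should add driving force. It thought that a product ring without special stabilisation would take some of that back.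

Now we need a convention: unless something else is named, an energy here is an electronic energy at ωB97M-V/def2-TZVP on geometries from B3LYP-D3(BJ)/def2-SVP in the gas phase, and a barrier is counted from the separated molecules. For this saddle point we write on the board a 1.0 kcal/mol barrier in electronic energy above the separated molecules at ωB97M-V/def2-TZVP//B3LYP-D3(BJ)/def2-SVP in the gas phase. On the height of the climb, the blind forecast of 8.0 kcal/mol for the barrier in electronic energy above the separated molecules at ωB97M-V/def2-TZVP//B3LYP-D3(BJ)/def2-SVP in the gas phase was 7.0 kcal/mol too high. The far side of the step lies at a reaction energy of -101.5 kcal/mol in electronic energy between the separate, relaxed molecules of the two sides at ωB97M-V/def2-TZVP//B3LYP-D3(BJ)/def2-SVP in the gas phase. The blind forecast of -55.0 kcal/mol for the reaction energy in electronic energy between the separate, relaxed molecules of the two sides at ωB97M-V/def2-TZVP//B3LYP-D3(BJ)/def2-SVP in the gas phase was 46.5 kcal/mol too high.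

Next we walk through the kinds of energy. With the vibrations at rest included, going from electronic energy to electronic energy with zero-point energy at B3LYP-D3(BJ)/def2-SVP in the gas phase moves the barrier, counted from the separated molecules, by 0.9 kcal/mol, which counts as about the same. The enthalpy of activation is the difference in heat content between the saddle point and the starting molecules, thermal energy included. The calculation has a 1.6 kcal/mol barrier in enthalpy above the separated molecules at ωB97M-V/def2-TZVP//B3LYP-D3(BJ)/def2-SVP in the gas phase. Then comes a 13.7 kcal/mol barrier in free energy (harmonic, 1 atm) above the separated molecules at ωB97M-V/def2-TZVP//B3LYP-D3(BJ)/def2-SVP in the gas phase. With the low modes treated differently we get a 14.7 kcal/mol barrier in free energy (low modes after Grimme, 1 atm) above the separated molecules at ωB97M-V/def2-TZVP//B3LYP-D3(BJ)/def2-SVP in the gas phase, and with the other standard state a 12.8 kcal/mol barrier in free energy (low modes after Grimme, 1 M) above the separated molecules at ωB97M-V/def2-TZVP//B3LYP-D3(BJ)/def2-SVP in the gas phase.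

Finally we keep the geometries and change the level: the barrier in electronic energy above the separated molecules in the gas phase, always with the saddle point and the minima on both sides as optimised at B3LYP-D3(BJ)/def2-SVP, comes to -2.6 kcal/mol at B3LYP-D3(BJ)/def2-SVP, -0.2 kcal/mol at ωB97X-D/def2-SVP, 2.6 kcal/mol at ωB97X-D/def2-TZVP and 1.0 kcal/mol at ωB97M-V/def2-TZVP. Against the geometry's own level, in electronic energy in the gas phase, the change from B3LYP-D3(BJ)/def2-SVP to ωB97X-D/def2-SVP//B3LYP-D3(BJ)/def2-SVP raises the barrier, counted from the separated molecules, by 2.5 kcal/mol. With the other basis, in electronic energy in the gas phase, the change from B3LYP-D3(BJ)/def2-SVP to ωB97X-D/def2-TZVP//B3LYP-D3(BJ)/def2-SVP raises the barrier, counted from the separated molecules, by 5.2 kcal/mol.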